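Start with the drawing. The dipole `CC(=O)[N-:2][N+:7](C)=[CH2:1]` has its formal minus charge on N2, and N2 also carries the acetyl group. Its neighbour N7 has the formal plus charge and a methyl group, and N7 is double-bonded to C1, a bare methylene carbon with two hydrogens. The alkyne `COB(OC)[C:6]#[CH:3]` has two distinct ends: C6 holds the dimethoxyboryl group and C3 holds a single hydrogen.

The two outer atoms of the dipole, C1 and N2, have to bond to the two alkyne carbons, and there are two ways of pairing them. On the substituted carbon at nitrogen path, `CC(=O)[N-:2][N+:7](C)=[CH2:1].COB(OC)[C:6]#[CH:3]>>COB(OC)[C:6]1=[CH:3][CH2:1][N:7](C)[N:2]1C(C)=O`, the new bonds are C1-C3 and N2-C6. The boryl carbon C6 ends up beside the acetyl nitrogen N2 in the ring of `COB(OC)C1=CCN(C)N1C(C)=O`. On the substituted carbon at carbon path, `CC(=O)[N-:2][N+:7](C)=[CH2:1].COB(OC)[C:6]#[CH:3]>>COB(OC)[C:6]1=[CH:3][N:2](C(C)=O)[N:7](C)[CH2:1]1`, the new bonds are C1-C6 and N2-C3. There C6 ends up beside the methylene carbon C1 in the ring of `COB(OC)[C:6]1=[CH:3][N:2](C(C)=O)[N:7](C)[CH2:1]1`. Each product holds a five-membered ring with its two nitrogens side by side. On both paths C1-N7 drops to a single bond and the triple bond of the alkyne becomes a double bond.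

Which pairing should come with the lower barrier? The forecaster reasoned that C1 would be the electrophilic end of the dipole and N2 the nucleophilic end. It thought that the empty orbital on boron would draw density out of the triple bond. It reasoned that C6 would then be comparatively electron rich and C3 the electrophilic site. Matching nucleophile to electrophile would join N2 to C3 and C1 to C6. The forecaster argued that the boryl carbon would meet a bare methylene on that path, and that the alternative would bring it up to an acetylated nitrogen. The forecaster expected that the substituted carbon at carbon path would have the lower barrier.

Unless the sentence names something else, read every energy as electronic energy at ωB97M-V/def2-TZVP on geometries from B3LYP-D3(BJ)/def2-SVP in the gas phase and every barrier as measured from the separated molecules. On the barriers: the blind forecast that the substituted carbon at carbon path would have the lower barrier does not hold: the barrier in electronic energy above the separated molecules at ωB97M-V/def2-TZVP//B3LYP-D3(BJ)/def2-SVP in the gas phase on the substituted carbon at carbon path, 9.1 kcal/mol, and that on the substituted carbon at nitrogen path, 9.5 kcal/mol, are about the same.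

Next, the transition states, reading the two forming bonds of each path one at a time. The bond orders are of Wiberg's kind, in the IAO basis, at B3LYP-D3(BJ)/def2-SVP.

Take the substituted carbon at nitrogen path. C1-C3 has covered 41% of the way to its product bond order at the transition state of the substituted carbon at nitrogen path, and N2-C6 has covered 15% of the way to its product bond order. C1-C3 is further along than N2-C6 at the transition state of the substituted carbon at nitrogen path. On average the two forming bonds stand at 28% of their change in bond order at the transition state of the substituted carbon at nitrogen path. The same structure shows a synchronicity of 0.54 at the transition state of the substituted carbon at nitrogen path.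

Over to the substituted carbon at carbon path, with its pair C1-C6 and N2-C3. C1-C6 has covered 24% of the way to its product bond order at the transition state of the substituted carbon at carbon path, and N2-C3 has covered 30% of the way to its product bond order. On average the two forming bonds stand at 27% of their change in bond order, and this saddle point has a synchronicity of 0.88 at the transition state of the substituted carbon at carbon path.

Now the two barriers side by side. The barrier in electronic energy above the separated molecules at ωB97M-V/def2-TZVP//B3LYP-D3(BJ)/def2-SVP in the gas phase of the substituted carbon at nitrogen path and that of the substituted carbon at carbon path lie 0.4 kcal/mol apart, which counts as about the same. The substituted carbon at carbon path and the substituted carbon at nitrogen path lie too close to name a winner.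

How do the two transition states compare in overall bond making? The mean share of their change in bond order that the two forming bonds have made at the transition state of the substituted carbon at carbon path, 27%, and that at the transition state of the substituted carbon at nitrogen path, 28%, are about the same. The transition state is early in both paths. How evenly each pair of bonds shares that progress is a separate question: the synchronicity at the transition state of the substituted carbon at nitrogen path, 0.54, is smaller than that at the transition state of the substituted carbon at carbon path, 0.88.

Now the products. The reaction energy in electronic energy between the separate, relaxed molecules of the two sides at ωB97M-V/def2-TZVP//B3LYP-D3(BJ)/def2-SVP in the gas phase on the substituted carbon at carbon path, -61.3 kcal/mol, and that on the substituted carbon at nitrogen path, -60.7 kcal/mol, are about the same.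

One pair of numbers to keep for later, from the geometry optimisations: the barrier in electronic energy above the separated molecules at B3LYP-D3(BJ)/def2-SVP in the gas phase on the substituted carbon at carbon path, 4.0 kcal/mol, is higher than that on the substituted carbon at nitrogen path, 2.1 kcal/mol.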